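`N[C:1](=[C:2]=O)[N:9]=[C:8]=O`

Let us start with the bonds. The bond C8-C2 forms, and it is the one new bond of this step. Look at the starting molecule, `N[C:1](=[C:2]=O)[N:9]=[C:8]=O`. C1 carries an amino group, a ketene arm through C2 and an isocyanate arm through N9. C2 and C8 each bear an oxygen atom, and each is the central carbon of its cumulated arm. What links them already? The chain runs C2, C1, N9, C8, so joining the two ends closes a ring, and the product is `N[c:1]1[c:2](=O)[c:8](=O)[n:9]1`. The whole change is written `N[C:1](=[C:2]=O)[N:9]=[C:8]=O>>N[c:1]1[c:2](=O)[c:8](=O)[n:9]1`.

How many atoms take part at the saddle point? The reacting atoms C1, C2, C8 and N9 form a ring of four atoms there. Around the new bond the neighbours adjust as well: C1-C2 drops to a single bond, C1-N9 rises to a double bond, and N9-C8 drops to a single bond.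

Now you have the structures, and the questions are open. How high is the climb to that saddle point? How much does the answer depend on the level you ask? Before any energy you need the convention: the level is B3LYP-D3(BJ)/def2-SVP in the gas phase and the energies are given in electronic energy, unless something else is named; a barrier is counted from the minimum at the reactant end of the path. The saddle point and the minima on both sides were optimised at that level, and every other level is a single point on those geometries.

For the geometry's own level the calculation finds a barrier of 22.4 kcal/mol in electronic energy above the minimum at the reactant end of the path at B3LYP-D3(BJ)/def2-SVP in the gas phase. Across the step it comes with a reaction energy of -7.7 kcal/mol in electronic energy between the minima at the two ends of the path at B3LYP-D3(BJ)/def2-SVP in the gas phase.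

What do you get when the dispersion term is left out and the basis set is kept? You get a barrier of 22.9 kcal/mol in electronic energy above the minimum at the reactant end of the path at B3LYP/def2-SVP//B3LYP-D3(BJ)/def2-SVP in the gas phase. Set against the geometry's own level, in electronic energy in the gas phase, the change from B3LYP-D3(BJ)/def2-SVP to B3LYP/def2-SVP//B3LYP-D3(BJ)/def2-SVP moves the barrier, counted from the minimum at the reactant end of the path, by 0.5 kcal/mol, which counts as about the same. The ends of the path are separated by a reaction energy of -7.5 kcal/mol in electronic energy between the minima at the two ends of the path at B3LYP/def2-SVP//B3LYP-D3(BJ)/def2-SVP in the gas phase.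

Next come the two levels with the triple-zeta basis set. The first of them yields a barrier of 25.8 kcal/mol in electronic energy above the minimum at the reactant end of the path at M06-2X/def2-TZVP//B3LYP-D3(BJ)/def2-SVP in the gas phase. As for the shift, in electronic energy in the gas phase, the change from B3LYP-D3(BJ)/def2-SVP to M06-2X/def2-TZVP//B3LYP-D3(BJ)/def2-SVP raises the barrier, counted from the minimum at the reactant end of the path, by 3.4 kcal/mol. Its companion number is a reaction energy of -9.2 kcal/mol in electronic energy between the minima at the two ends of the path at M06-2X/def2-TZVP//B3LYP-D3(BJ)/def2-SVP in the gas phase.

And the last level? Here the computed result is a barrier of 22.3 kcal/mol in electronic energy above the minimum at the reactant end of the path at ωB97M-V/def2-TZVP//B3LYP-D3(BJ)/def2-SVP in the gas phase. With it goes a reaction energy of -13.2 kcal/mol in electronic energy between the minima at the two ends of the path at ωB97M-V/def2-TZVP//B3LYP-D3(BJ)/def2-SVP in the gas phase. For the shift, in electronic energy in the gas phase, the change from B3LYP-D3(BJ)/def2-SVP to ωB97M-V/def2-TZVP//B3LYP-D3(BJ)/def2-SVP moves the barrier, counted from the minimum at the reactant end of the path, by 0.0 kcal/mol, which counts as about the same.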